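Which ring of atoms at the saddle point carries the bond changes in `C[N:5]=[C:4]=N.C[CH:1]=O>>[H]/N=[C:4](/[NH:5]C)[C:1](C)=O`, and what does the step make of its two molecules?

What changes in this step is this: a carbon-carbon bond forms, a hydrogen-nitrogen bond forms, a carbon-hydrogen bond breaks and a carbon-nitrogen double bond becomes a single bond; the class of this step holds steps that start from two molecules, taken from a public data set and computed anew, that share one pattern of such changes with it. For the class it counts which bonds change and which of them share an atom, nothing else in the molecules; no member has more than 10 non-hydrogen atoms.

The ring of reacting atoms at the saddle point has four members: C4, C1, H1 and N5. One molecule, `C[N:5]=[C:4]=N`, is methylcarbodiimide: its central carbon C4 carries two double bonds, one to N5 and one to a second nitrogen. N5 bears a methyl group, and the second nitrogen bears a hydrogen atom. The other molecule, `C[CH:1]=O`, is acetaldehyde. Its carbonyl carbon C1 bears the oxygen, a methyl group and H1, the one hydrogen on that carbon.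

C4-C1 forms between the two carbons and joins the two molecules into one. C1-H1 breaks on the aldehyde side, and N5-H1 forms on the carbodiimide side, which places H1 on nitrogen. N5-C4 drops to a single bond. The product, `[H]/N=[C:4](/[NH:5]C)[C:1](C)=O`, is an amidine with an acetyl group on C4. C4 now bears C1 and both nitrogens; C1 bears C4, the oxygen and its methyl group; N5 bears C4, the former H1 and its methyl group.

B3LYP-D3(BJ)/def2-SVP for energies, geometries and harmonic frequencies alike, ideal gases at 298.15 K and 1 atm each; in this class two molecules meet at the saddle point, and barriers count from the separated molecules. Three terms lead from the electronic barrier to the free energy of activation: zero-point energy, thermal enthalpy, and minus the temperature times the entropy, each as a change. The electronic barrier of this step, 64.7 kcal/mol, becomes 72.6 kcal/mol in free energy: the correction amounts to +7.9 kcal/mol. The entropy term alone comes to +10.5 kcal/mol: at the saddle point two molecules move as one unit, and free motion has turned into vibration. 75 steps of the class are counted: their median correction is +9.0 kcal/mol, and four of five run from +7.4 kcal/mol to +11.2 kcal/mol; this step's correction lies inside that range. A margin of 2.2 kcal/mol around the electronic barrier plus 9.0 kcal/mol took in at least four in five of these steps: keep it for a further step. Checked on this step itself: 73.7 kcal/mol from the rule, 72.6 kcal/mol from the calculation, a distance of 1.1 kcal/mol, inside the margin.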